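`FC(F)(F)[C:8]1=[C:6](C(F)(F)F)[C@@H:5]2O[C@H:4]1[CH:7]=[CH:9]2>>FC(F)(F)[C:8]#[C:6]C(F)(F)F.o1[cH:5][cH:9][cH:7][cH:4]1`

`FC(F)(F)[C:8]1=[C:6](C(F)(F)F)[C@@:5]2(C3CC3)O[C@@H:4]1[CH:7]=[CH:9]2>>FC(F)(F)[C:8]#[C:6]C(F)(F)F.C1CC1[c:5]1o[cH:4][cH:7][cH:9]1`

Each of the two reactions drawn here, read from left to right, is a retro-Diels-Alder loss of an alkyne from a 7-oxanorbornadiene to a furan.

The hydrogen member and the cyclopropyl member share one bicyclic skeleton. An oxygen atom bridges the two bridgehead carbons, C4 and C5. One pair of carbons, C8 and C6, links these bridgeheads through a double bond, with C8 on C4 and C6 on C5, and each of the pair carries a trifluoromethyl group. A second pair, C7 and C9, links them through another double bond, with C7 on C4 and C9 on C5, and each of this pair carries a hydrogen atom. Both reactions break the same two bonds, C5-C6 and C4-C8, and no bond forms between atoms that were apart. The C8-C6 double bond becomes the triple bond of the alkyne. In the furan ring, C5-C9 and C7-C4 rise to double bonds, and C9-C7 drops to a single bond. The oxygen atom stays bonded to C4 and C5.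

The one change is the group on C5. In the hydrogen member that carbon carries a hydrogen atom, and in the cyclopropyl member it carries a cyclopropyl ring. C5-C6 is one of the two bonds that break. The changed group therefore stands directly on a reacting atom. Both reactions release the same alkyne, with a trifluoromethyl group on each of C6 and C8. The hydrogen member gives furan itself, and the cyclopropyl member gives a furan with the cyclopropyl ring on C5, next to the ring oxygen.

Which barrier is the lower is said only for gaps over 1.0 kcal/mol; a barrier means, for both members, the height above the reactant at its lowest located minimum; no structure is optimised anew for either level: the geometries are those of B3LYP-D3(BJ)/def2-SVP; the barriers are told in electronic energy, in the gas phase.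

At B3LYP-D3(BJ)/def2-SVP the barrier is 32.3 kcal/mol for the hydrogen member and 31.1 kcal/mol for the cyclopropyl member; the cyclopropyl member's is the lower by 1.2 kcal/mol.

The hydrogen member's barrier stands at 37.9 kcal/mol and the cyclopropyl member's at 37.3 kcal/mol at ωB97M-V/def2-TZVP; with 0.6 kcal/mol between the two, the barriers are too close to call.

Going from B3LYP-D3(BJ)/def2-SVP to ωB97M-V/def2-TZVP, the barrier of the hydrogen member moves by +5.6 kcal/mol, that of the cyclopropyl member by +6.2 kcal/mol; taken as the cyclopropyl member's barrier less the hydrogen member's, the gap is -1.2 kcal/mol at B3LYP-D3(BJ)/def2-SVP and -0.6 kcal/mol at ωB97M-V/def2-TZVP, a move of 0.6 kcal/mol.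

Among 202 counted pairs that 157 reactions of the class form, the same change of level moves a barrier by 5.6 kcal/mol in the median and a pair's gap by 0.4 kcal/mol, sizes without sign; eight of ten gaps move by 0.9 kcal/mol or less; 95 of the pairs have a gap that is called at B3LYP-D3(BJ)/def2-SVP: at ωB97M-V/def2-TZVP the order is kept in 73 of these, turned round in none and too close to call in 22; this pair is among those counted.

Turning to a further pair of the class, take the gap at B3LYP-D3(BJ)/def2-SVP as the estimate of the gap at ωB97M-V/def2-TZVP, usually to within 0.9 kcal/mol; a single barrier is another matter: its median move, 5.6 kcal/mol, is at least twice the gap's, 0.4 kcal/mol; the 0.9 kcal/mol comes from the spread of the gaps' moves and holds nothing of the error of either level.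

For this pair the gap's move is 0.6 kcal/mol: within the 0.9 kcal/mol of eight in ten; the cyclopropyl member has the lower barrier at B3LYP-D3(BJ)/def2-SVP; at ωB97M-V/def2-TZVP the two are too close to call.

How often such an estimate holds was counted on some computed cases of the class; for further cases it may hold less often.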